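`N#CC[C:1]([S:7][CH2:3][CH:8]=[CH2:6])=[CH2:4]`

Note to self, groups on the reacting atoms. C1 carries a cyanomethyl group, a double bond to the methylene end C4, and the sulfur S7. S7 carries an allyl group through its methylene C3, with C8 as the middle carbon and C6 as the terminal methylene. The cyano group stands one carbon away from C1 and carries no label, and neither does the methylene linking it to C1.

The step as drawn: `N#CC[C:1]([S:7][CH2:3][CH:8]=[CH2:6])=[CH2:4]>>N#CC[C:1](=[S:7])[CH2:4][CH2:6][CH:8]=[CH2:3]`.

Walk the reactant along the labels: C4, C1, S7, C3, C8, C6. That is an open chain of six atoms with a double bond at each end, C4-C1 at one and C8-C6 at the other, and a sulfur inside the chain with single bonds on both sides. Now the product. C4-C6 forms, joining the two ends of the chain. S7-C3 breaks, cutting the chain at the sulfur. C1-S7 rises to a double bond, so the sulfur ends up as the sulfur of a thioketone. C3-C8 rises to a double bond, and C3 becomes the terminal methylene of a new alkene. C4-C1 and C8-C6 each drop to a single bond. Net effect: the allyl group leaves sulfur and lands on C4, attached through C6, the end that was free in the reactant. Read along the product: C1 holds S7 by its double bond and keeps the cyanomethyl group, C4 and C6 are two methylene groups in a row, and C8 and C3 form the vinyl end. All of this happens in one step, and at its saddle point the reacting atoms form a ring of six atoms, a boat.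

No structure was relaxed in a solvent: each number there rests on single points at the gas-phase geometries and is set against the gas phase; energies are electronic, at B3LYP-D3(BJ)/def2-SVP, the barrier counted from the minimum at the reactant end of the path; 0.5 kcal/mol or less counts as about the same. The calculation gives this step a barrier of 20.6 kcal/mol in the gas phase. With the conductor-like model, acetonitrile raises the barrier by 0.6 kcal/mol; toluene raises it by 0.4 kcal/mol: the second counts as about the same as in the gas phase. With SMD, acetonitrile raises the barrier by 0.2 kcal/mol; toluene lowers it by 0.3 kcal/mol: both count as about the same as in the gas phase. For toluene SMD leaves the barrier 0.7 kcal/mol below the conductor-like model's, the larger of the two gaps between the models. By charge is meant the IAO charge.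

The labelled atoms are C1, C3, C4, C6, C8 and S7, the six atoms of the chain as drawn, where C4-C6 forms, S7-C3 breaks, C1-S7 and C3-C8 rise to double bonds, and C4-C1 and C8-C6 drop to single bonds. Signs aside, the labelled atoms bear 0.18 e less charge at the transition state than at the reactant end of the path. In every 100 steps computed alike whose labelled atoms bear over 0.10 e less charge, signs aside, at the transition state, acetonitrile in the conductor-like model lowers the barrier in 31, raises it in 31 and leaves it about the same in 38: this step belongs to the 31 with the higher barrier; in SMD acetonitrile leaves this step's barrier about the same. B3LYP-D3(BJ)/def2-SVP puts this step's gas-phase barrier too low: on the same geometries ωB97M-V/def2-TZVP gives 28.7 kcal/mol.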